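`Br/[CH:9]=[CH:6]/[CH:5]=[CH2:7].COC(=O)[C:2](Br)=[CH2:1]`

Two bonds have to be made: C7-C1 forms and C9-C2 forms. None is broken outright. As drawn, C7-C5 drops to a single bond, C6-C9 drops to a single bond, C1-C2 drops to a single bond, and C5-C6 rises to a double bond. The partners are the bromodiene `Br/[CH:9]=[CH:6]/[CH:5]=[CH2:7]` and the bromoacrylate `COC(=O)[C:2](Br)=[CH2:1]`; the product is `COC(=O)[C@:2]1(Br)[C@H:9](Br)[CH:6]=[CH:5][CH2:7][CH2:1]1`, a cyclohexene in which C2 carries a bromine and the ester group while its neighbour C9 carries the other bromine.

What has to be known about the crossing itself? At the saddle point the reacting atoms form a ring of six atoms, the approach is endo and the diene is s-cis. That saddle point and the minima on both sides of it were optimised at B3LYP-D3(BJ)/def2-SVP in the gas phase; every other level named below is a single point on those structures.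

How high is the crossing, and how much does the answer depend on who is asked? A convention is needed before any energy means anything: unless something else is named, an energy here is an electronic energy at B3LYP-D3(BJ)/def2-SVP in the gas phase, and a barrier is counted from the separated molecules. On the geometry's own terms the calculation finds a barrier in electronic energy above the separated molecules at B3LYP-D3(BJ)/def2-SVP in the gas phase that comes to 7.4 kcal/mol. What lies on the far side? The product closes the account with a -51.6 kcal/mol reaction energy in electronic energy between the separate, relaxed molecules of the two sides at B3LYP-D3(BJ)/def2-SVP in the gas phase.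

A sceptic asks next what is left of these figures when the same structures are handed to a neighbouring level. The nearest in name comes up with a barrier in electronic energy above the separated molecules at B3LYP/def2-SVP//B3LYP-D3(BJ)/def2-SVP in the gas phase that comes to 19.8 kcal/mol. Against the starting figure, going from B3LYP-D3(BJ)/def2-SVP to B3LYP/def2-SVP//B3LYP-D3(BJ)/def2-SVP, in electronic energy in the gas phase, raises the barrier, counted from the separated molecules, by 12.4 kcal/mol. For the whole step this level returns a -39.3 kcal/mol reaction energy in electronic energy between the separate, relaxed molecules of the two sides at B3LYP/def2-SVP//B3LYP-D3(BJ)/def2-SVP in the gas phase.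

What does the other basis set say? Here the single points yield a barrier in electronic energy above the separated molecules at B3LYP/6-31G(d)//B3LYP-D3(BJ)/def2-SVP in the gas phase that comes to 20.2 kcal/mol. Measured again from the home value, going from B3LYP-D3(BJ)/def2-SVP to B3LYP/6-31G(d)//B3LYP-D3(BJ)/def2-SVP, in electronic energy in the gas phase, raises the barrier, counted from the separated molecules, by 12.8 kcal/mol. The two sides are then separated by a -39.0 kcal/mol reaction energy in electronic energy between the separate, relaxed molecules of the two sides at B3LYP/6-31G(d)//B3LYP-D3(BJ)/def2-SVP in the gas phase.

One level remains to be questioned. Its answer for the crossing is a barrier in electronic energy above the separated molecules at M06-2X/6-31G(d)//B3LYP-D3(BJ)/def2-SVP in the gas phase that comes to 11.6 kcal/mol. As for the distance from the geometry's own level, going from B3LYP-D3(BJ)/def2-SVP to M06-2X/6-31G(d)//B3LYP-D3(BJ)/def2-SVP, in electronic energy in the gas phase, raises the barrier, counted from the separated molecules, by 4.3 kcal/mol. And for the step from end to end it delivers a -55.1 kcal/mol reaction energy in electronic energy between the separate, relaxed molecules of the two sides at M06-2X/6-31G(d)//B3LYP-D3(BJ)/def2-SVP in the gas phase.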